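Student: Looking only at the drawn structures, how high would you put the barrier for opening this small cage, and what does the saddle point look like?

Let me answer by retelling how a forecaster who saw only the structures went about it, and then we set the calculation beside it. The forecaster pictured the reactant as two fused three-membered rings that share one edge. It reasoned that the two outer bonds would stretch jointly while the shared edge stayed, giving an open conjugated chain. The forecaster thought that the product would lie a long way below the reactant, so the transition state should come early. It expected the breaking bonds to be stretched only a little beyond their reactant lengths. The forecaster argued that the hydroxyl group and the amino group would steady the carbon centres as the sigma bonds loosen. It also reasoned that the lone pair on the ring nitrogen should let the carbon-nitrogen bond weaken more readily than a carbon-carbon bond would. To the forecaster these helpers would bring the barrier below that of a plain carbocyclic cage, though it thought that breaking two bonds at once should cost real energy.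

Now the structures themselves. The reactant is `C[N:4]1[C@:3]2(O)[C@:7]1(C)[C@:1]2(C)N` and the product is `C/[N:4]=[C:3](O)/[C:7](C)=[C:1](\C)N`. In the reactant N4, C3 and C7 make one three-membered ring, and C3, C7 and C1 make the other. C3 carries the hydroxyl group, C1 carries the amino group and a methyl group, and C7 and N4 carry a methyl group each. Between reactant and product, C3-C1 breaks and C7-N4 breaks. In the drawn product C3-N4 rises to a double bond and C7-C1 rises to a double bond. The four reacting atoms form a ring of four at the saddle point.

What does that one picture at the saddle point look like? For the distances the calculation gives 1.59 Å for C3-C1 and 2.09 Å for C7-N4 at the transition state. Before any bond order, a word on terms: by bond order is meant the Wiberg bond order in the IAO basis, by charge the IAO charge, at B3LYP-D3(BJ)/def2-SVP on the data set's geometries. The calculation finds C3-C1 with a bond order of 0.76 at the transition state and C7-N4 with a bond order of 0.55. On how these two stand to each other: the bond order of C7-N4 at the transition state, 0.55, is smaller than that of C3-C1, 0.76. On the share of its change that each has made: C3-C1 has made 26% of its change in bond order at the transition state, and C7-N4 has made 29% of its change in bond order. For two further bonds of the ring the calculation finds C3-N4 with a bond order of 1.22 and C7-C1 with a bond order of 1.05. On the atoms of the carbon-nitrogen bond that is kept, the calculation puts a charge of 0.33 e on C3 and a charge of -0.32 e on N4.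

Now your question about heights, and a convention must come before it: what follows is electronic energy at B3LYP-D3/TZVP in the gas phase wherever nothing else is named, with each barrier counted from the reactant as the data set optimised it on its own. The RGD1 data set reports no path followed from this saddle point at a DFT level; it assigned the saddle point to this reaction with a trained classifier; the energies, at B3LYP-D3/TZVP, are the set's own, and the bond orders and charges are ours, at B3LYP-D3(BJ)/def2-SVP on the set's geometries. The data set lists this step in the opposite direction: the side told here as the reactant is the one that it lists as the product, and the barrier told here is counted from the data set's own energies of the saddle point and of that side. For the opening of the cage the calculation gives a barrier of 18.6 kcal/mol in electronic energy at B3LYP-D3/TZVP in the gas phase (above the reactant as the data set optimised it on its own). Between the two sides it gives a -62.7 kcal/mol reaction energy in electronic energy at B3LYP-D3/TZVP in the gas phase (between the molecules of the two sides, each as the data set optimised it on its own). For the way back, closing the chain into the cage, it gives a reverse barrier in electronic energy at B3LYP-D3/TZVP in the gas phase (above the product as the data set optimised it on its own) that comes to 81.3 kcal/mol.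

That leaves the comparison, item by item. On the barrier: the blind forecast of 27.0 kcal/mol for the barrier in electronic energy at B3LYP-D3/TZVP in the gas phase (above the reactant as the data set optimised it on its own) lies 8.4 kcal/mol over the calculated value. On the position of the transition state: the blind forecast that the transition state would be early holds: the transition state is early. On the carbon-carbon bond that breaks: the blind forecast of 2.05 Å for C3-C1 at the transition state is 0.46 Å longer than the calculated value. On the carbon-nitrogen bond that breaks: the forecast of 1.95 Å for C7-N4 is 0.14 Å shorter than the calculated value and counts as a hit.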